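`C[CH:8](C#N)[CH:6](O)[N:2]=[CH2:4]`

Look with me at the ring in which the bonds change: at the saddle point the reacting atoms C6, C8 and H6 form a ring of three atoms. Where do they sit in the starting molecule? Read it off `C[CH:8](C#N)[CH:6](O)[N:2]=[CH2:4]`. C6 carries a hydroxyl group, the hydrogen H6, the nitrogen N2 and the carbon C8. C8 in turn carries a methyl group and a cyano group. N2 is joined by a double bond to the methylene carbon C4.

What has to happen? C6-C8 breaks, C6-H6 breaks, and C8-H6 forms. You see that H6 passes from C6 to its neighbour C8 in the same step in which the two carbons part. Two fragments come out. One is `C[CH2:8]C#N`, in which C8 now holds the former H6. The other is `[H]/[O+]=[C-:6]\[N:2]=[CH2:4]`, drawn with a formal negative charge on C6 and a formal positive charge on the oxygen beside it.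

Now you can ask for energies, and you need a convention for them: what follows is electronic energy at B3LYP-D3(BJ)/def2-SVP in the gas phase wherever nothing else is named, with each barrier counted from the minimum at the reactant end of the path. How high is the climb to this three-membered ring of reacting atoms? The calculation gives a barrier in electronic energy above the minimum at the reactant end of the path at B3LYP-D3(BJ)/def2-SVP in the gas phase that comes to 64.4 kcal/mol. And where do the two fragments end up? For that the calculation gives a reaction energy in electronic energy between the minima at the two ends of the path at B3LYP-D3(BJ)/def2-SVP in the gas phase that comes to 36.7 kcal/mol.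

A barrier is a barrier at some level, so the open question is plain. How much does this number move when you change the level and keep the saddle point and both minima as they were optimised?

Take the nearest relative by name. The calculation gives a barrier in electronic energy above the minimum at the reactant end of the path at B3LYP/def2-SVP//B3LYP-D3(BJ)/def2-SVP in the gas phase that comes to 64.4 kcal/mol. For the comparison, in electronic energy in the gas phase, the change from B3LYP-D3(BJ)/def2-SVP to B3LYP/def2-SVP//B3LYP-D3(BJ)/def2-SVP moves the barrier, counted from the minimum at the reactant end of the path, by 0.0 kcal/mol, which counts as about the same. The fragments stand here at a reaction energy in electronic energy between the minima at the two ends of the path at B3LYP/def2-SVP//B3LYP-D3(BJ)/def2-SVP in the gas phase that comes to 33.7 kcal/mol.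

Next comes a level with another name throughout. Here the calculation gives a barrier in electronic energy above the minimum at the reactant end of the path at M06-2X/def2-TZVP//B3LYP-D3(BJ)/def2-SVP in the gas phase that comes to 74.7 kcal/mol. Set beside the starting value, in electronic energy in the gas phase, the change from B3LYP-D3(BJ)/def2-SVP to M06-2X/def2-TZVP//B3LYP-D3(BJ)/def2-SVP raises the barrier, counted from the minimum at the reactant end of the path, by 10.3 kcal/mol. For the fragments the calculation gives a reaction energy in electronic energy between the minima at the two ends of the path at M06-2X/def2-TZVP//B3LYP-D3(BJ)/def2-SVP in the gas phase that comes to 44.6 kcal/mol.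

One level remains. What does it give for the fragments? The calculation gives a reaction energy in electronic energy between the minima at the two ends of the path at ωB97M-V/def2-TZVP//B3LYP-D3(BJ)/def2-SVP in the gas phase that comes to 45.5 kcal/mol. For the saddle point it gives a barrier in electronic energy above the minimum at the reactant end of the path at ωB97M-V/def2-TZVP//B3LYP-D3(BJ)/def2-SVP in the gas phase that comes to 75.4 kcal/mol. As for the comparison, in electronic energy in the gas phase, the change from B3LYP-D3(BJ)/def2-SVP to ωB97M-V/def2-TZVP//B3LYP-D3(BJ)/def2-SVP raises the barrier, counted from the minimum at the reactant end of the path, by 10.9 kcal/mol.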